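Note to self, on the fluorinated azide with the six-membered carbon ring. The step as drawn: `F[C:3]1=[CH:7]CCC[C@H:8]1[N:5]=[N+:4]=[N-:6]>>F[C:3]1=[CH:8]CCC[C@@H:7]1[N:6]=[N+:4]=[N-:5]`. On the left, C3 carries the fluorine and is double-bonded to C7, which carries one hydrogen. C8, the other ring neighbour of C3, carries one hydrogen and the azide group, bound through N5. N4 is the central nitrogen with the formal plus charge, N6 the terminal one with the formal minus charge. Three methylene groups close the ring between C7 and C8. On the right, the fluorine is still on C3, the azide group sits on C7 through N6, and N5 is now the terminal nitrogen with the formal minus charge. The drawing marks C8 as the stereocentre on the left and C7 as the stereocentre on the right. Read as a chain, N6, N4, N5, C8, C3, C7, the new bond joins the two ends of that chain. N6-C7 forms and N5-C8 breaks. C3-C7 drops to a single bond and C8-C3 rises to a double bond.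

The step drawn here, read from left to right, is a [3,3]-sigmatropic shift of an allylic azide (Winstein rearrangement). The two sides of this step are mirror images of one molecule, which a drawing without stereo marks does not show: the step is degenerate.

Conventions for these notes: the level is B3LYP-D3(BJ)/def2-SVP in the gas phase and the energies are given in electronic energy, unless something else is named; a barrier is counted from the minimum at the reactant end of the path. Also, the bond orders are of Wiberg's kind, in the IAO basis and the charges are IAO charges.

The two distances to watch along the path are N6-C7 and N5-C8. 2% into the stretch of the path in which the bonds change, the electronic energy at B3LYP-D3(BJ)/def2-SVP in the gas phase stands at 9.3 kcal/mol above the minimum at the reactant end of the path; N6-C7 is 2.71 Å long (bond order 0.03), N5-C8 is 1.55 Å long (0.86).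

How high is the barrier to moving the azide group from C8 to C7? The calculation gives a 25.3 kcal/mol barrier in electronic energy above the minimum at the reactant end of the path at B3LYP-D3(BJ)/def2-SVP in the gas phase. Beside it stands a 28.0 kcal/mol barrier in electronic energy above the minimum at the reactant end of the path at ωB97M-V/def2-TZVP//B3LYP-D3(BJ)/def2-SVP in the gas phase.

Where does the transition state lie between N5 held by C8 and N6 held by C7? The transition state comes at 50% of the stretch of the path in which the bonds change. How far have the changes at C3, C7 and C8 come there? Judged by how far the bond changes have come at the transition state, 50% on average (under 40% early, over 60% late), the transition state is central; the per cent of the stretch says where it lies on the way, which is another measure.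

Do N6-C7 and N5-C8 change together or one after the other? Along the path N6-C7 lags behind N5-C8. The path runs in one stage.

Then N6-C7 and N5-C8 once more, on the other side of the saddle point. 74% into the stretch of the path in which the bonds change, the electronic energy at B3LYP-D3(BJ)/def2-SVP in the gas phase stands at 19.8 kcal/mol above the minimum at the reactant end of the path; N6-C7 is 1.82 Å long (bond order 0.63), N5-C8 is 2.42 Å long (0.13). The point at 74% of that stretch is not the path's end: its energy stands 19.8 kcal/mol above the minimum at the product end of the path. The step carries a reaction energy of 0.0 kcal/mol in electronic energy between the minima at the two ends of the path at B3LYP-D3(BJ)/def2-SVP in the gas phase.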